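`C[Si](C)(C)[N:7]=[N+:3]=[N-:4].CN(C)[CH:8]=[CH2:1]>>CN(C)[C@H:8]1[N:7]([Si](C)(C)C)[N:3]=[N:4][CH2:1]1` Of the three nitrogen atoms of the azide group, is it the central one, drawn with a positive formal charge, whose charge changes furthest toward negative on the way to the transition state? The silyl azide `C[Si](C)(C)[N:7]=[N+:3]=[N-:4]` carries a trimethylsilyl group at one end of its chain of three nitrogen atoms, the enamine `CN(C)[CH:8]=[CH2:1]` holds a dimethylamino group on its carbon-carbon double bond, and the product `CN(C)[C@H:8]1[N:7]([Si](C)(C)C)[N:3]=[N:4][CH2:1]1` is a ring of five atoms. Two bonds form, N7-C8 and N4-C1. As for the starting geometry of the azide and the enamine, at the reactant end of the path the two partners lie side by side in one complex. The IAO charges on the labelled atoms, at B3LYP-D3(BJ)/def2-SVP, in e, each at the reactant end of the path, at the transition state and at the product end: N7 -0.53, -0.55, -0.40; N3 0.35, 0.14, -0.03; N4 -0.23, -0.21, -0.21; C8 -0.03, 0.01, 0.06; C1 -0.41, -0.31, -0.18. N3 is the central nitrogen of the azide group, bonded to N7 on one side and to N4 on the other, and the largest shift toward negative charge among the labelled atoms on the way to the transition state is N3's: 0.21 e. C1 is the methylene end of the enamine double bond, the carbon that bears two hydrogen atoms and stands next to C8; among the labelled atoms C1 has become more positive by 0.10 e on the way to the transition state, more than any other. The Wiberg bond orders (IAO basis, at B3LYP-D3(BJ)/def2-SVP) of the bonds that change, again at the reactant end of the path, the transition state and the product end: N7-C8 0.00, 0.23, 0.93; N4-C1 0.00, 0.50, 1.00; N7-N3 1.57, 1.41, 1.16; C8-C1 1.80, 1.39, 0.98; N3-N4 2.28, 1.98, 1.80. N4 is the terminal nitrogen of the azide group and meets the methylene carbon, while N7 bears the trimethylsilyl group and meets the carbon that holds the dimethylamino group; at the transition state N4-C1, which forms, has gone through 50% of its change in bond order, the most among the bonds that form or break, and N7-C8, which forms, through 25%, the least. The synchronicity at the transition state is 0.67: it is counted only over the bonds that form or break (N7-C8 and N4-C1), not over those that only change their order, and 1 would mean that all of them have gone through the same share of their change in bond order. Reactant end of the path, transition state, product end: in that order, the sum of the Wiberg orders of the changing bonds that end at one atom: N3 (N7-N3 and N3-N4): 3.85, 3.39, 2.96, the transition state's neither the lowest nor the highest of the three by as much as 0.10; C1 (N4-C1 and C8-C1): 1.80, 1.89, 1.98, the transition state's neither the lowest nor the highest of the three by as much as 0.10. For the ring closure of the azide group onto the enamine double bond the calculation gives a 20.9 kcal/mol barrier in electronic energy above the separated molecules at ωB97M-V/def2-TZVP//B3LYP-D3(BJ)/def2-SVP in the gas phase.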